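Look first at what is drawn: `c1ccc([N+:7](=[CH2:9])[O-:1])cc1.O=C[CH:2]=[CH2:3]>>O=C[C@@H:2]1[CH2:9][N:7](c2ccccc2)[O:1][CH2:3]1`. On the left stands the nitrone `[CH2:9]=[N+:7]([O-:1])c1ccccc1`, with a phenyl group on N7, a methylene end at C9 and a negatively charged oxygen at O1. Its partner is acrolein, `[CH2:3]=[CH:2]C=O`, with a formyl group on C2 and a methylene end at C3. The second reaction swaps in `[CH2:9]=[N+:7]([O-:1])CC`, the same nitrone with an ethyl group on N7, and keeps the acrolein. In both reactions two bonds form, C9-C2 and O1-C3, and they close a five-membered ring. C9-N7 drops to a single bond and C2-C3 drops to a single bond. The group that changes sits on N7, an atom that gains no new bond. N7 is bonded to both C9 and O1, the two atoms of the nitrone that take up the new bonds.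

The forecaster reasoned that an ethyl group would push up the filled orbital of the nitrone and make C9 a better nucleophile toward acrolein, though it was probably mistaken to give C9 that role, since the nucleophilic end of a nitrone is the oxygen. The forecaster expected the phenyl ring to stabilize the nitrone by conjugation at the start. It reasoned that part of that conjugation would be lost when N7 pyramidalized on the way to the transition state. It also thought that the ring would draw electron density away from C9. The forecaster concluded that the phenyl member should have the higher barrier and guessed a size for the gap.

The setting, unless another is named: electronic energy, ωB97M-V/def2-TZVP//B3LYP-D3(BJ)/def2-SVP, the gas phase, with a barrier measured from the separated molecules. The blind forecast that the ethyl member would have the lower barrier does not hold: the barrier in electronic energy above the separated molecules at ωB97M-V/def2-TZVP//B3LYP-D3(BJ)/def2-SVP in the gas phase for the ethyl member, 7.7 kcal/mol, is higher than that for the phenyl member, 5.4 kcal/mol. Read from one member to the other, the barrier in electronic energy above the separated molecules at ωB97M-V/def2-TZVP//B3LYP-D3(BJ)/def2-SVP in the gas phase of the ethyl member lies 2.3 kcal/mol above that of the phenyl member. As for the size of the gap, the blind forecast of 2.5 kcal/mol for the gap by which the ethyl member would lie below the other, both barriers taken in electronic energy above the separated molecules at ωB97M-V/def2-TZVP//B3LYP-D3(BJ)/def2-SVP in the gas phase, came out 4.8 kcal/mol too large.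

Now to the transition states themselves. For the phenyl member the reacting atoms form a ring of five atoms, exo with the formyl group as reference, and the carbonyl group on C2 is s-trans. For the ethyl member the shape reads exo, on a ring of five reacting atoms, and the carbonyl group is s-trans to the reacting double bond beside it. How far have C9-C2 and O1-C3 each come at that point, and how evenly do they form? The changed group stands one atom from each end of the nitrone, and both bonds are worth a look. By bond order is meant the Wiberg bond order in the IAO basis, at B3LYP-D3(BJ)/def2-SVP. The two members are about the same in the mean share of their change in bond order that the two forming bonds have made, the share of its change in bond order that C9-C2 has made, the share of its change in bond order that O1-C3 has made and the synchronicity, all at the transition state.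

At the end of the step, with the ring closed, the reaction energy in electronic energy between the separate, relaxed molecules of the two sides at ωB97M-V/def2-TZVP//B3LYP-D3(BJ)/def2-SVP in the gas phase for the ethyl member, -31.2 kcal/mol, is higher than that for the phenyl member, -35.9 kcal/mol. Taking the barriers at the level used for the geometries, the barrier in electronic energy above the separated molecules at B3LYP-D3(BJ)/def2-SVP in the gas phase for the ethyl member, 3.4 kcal/mol, is higher than that for the phenyl member, 0.5 kcal/mol.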